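Begin with me at the reactant end of the path, with every bond as drawn on the left of this reaction: `C[C:7](=[CH2:8])[O:3][CH2:2]/[CH:9]=[CH:6]/c1ccc(F)cc1>>C[C:7]([CH2:8][C@@H:6](c1ccc(F)cc1)[CH:9]=[CH2:2])=[O:3]`. As drawn, from left to right, this step is a Claisen-type [3,3]-sigmatropic rearrangement of an allyl vinyl or allyl aryl ether, sulfide or amine.

Read the left side with me, atom by atom. C7 carries a methyl group, a double bond to the methylene carbon C8 and a single bond to O3. On its other side O3 is joined to the methylene carbon C2. C2 is bonded to C9, C9 is double-bonded to C6, and C6 bears the fluorophenyl ring.

Now compare the right side. You will find C8 bonded to C6, and C6 is a stereocentre as drawn. O3 has parted from C2 and sits on C7 as a carbonyl oxygen, and C2 is the end of a terminal double bond. So you can write down the changes from the drawing alone. C8-C6 forms and O3-C2 breaks. C7-O3 rises to a double bond, and so does C2-C9. C8-C7 drops to a single bond, and so does C9-C6. Follow C8, C7, O3, C2, C9 and C6 round and you have the atoms that the calculation finds as a ring of six at the transition state, a boat.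

What stays open, you will meet as questions on the way. For the energies ahead, keep one convention in mind: unless something else is named, barriers are counted from the minimum at the reactant end of the path and given in electronic energy, in the gas phase, at B3LYP-D3(BJ)/def2-SVP. And for the bonds, the bond orders are of Wiberg's kind, in the IAO basis and the charges are IAO charges.

Put your eye on C8-C6 and O3-C2 now. Once 2% of the stretch of the path in which the bonds change lies behind, the electronic energy at B3LYP-D3(BJ)/def2-SVP in the gas phase has come to 14.7 kcal/mol above the minimum at the reactant end of the path; C8-C6 measures 2.75 Å (bond order 0.03), O3-C2 measures 1.49 Å (0.87).

Where does the transition state lie? The transition state comes at 42% of the stretch of the path in which the bonds change.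

What do C8-C6 and O3-C2 look like at that point? Once 42% of the stretch of the path in which the bonds change lies behind, the electronic energy at B3LYP-D3(BJ)/def2-SVP in the gas phase has come to 28.3 kcal/mol above the minimum at the reactant end of the path; C8-C6 measures 2.45 Å (bond order 0.27), O3-C2 measures 2.02 Å (0.36).

How high is this saddle point? The calculation gives a barrier of 28.3 kcal/mol in electronic energy above the minimum at the reactant end of the path at B3LYP-D3(BJ)/def2-SVP in the gas phase. Right beside it stands a barrier of 34.7 kcal/mol in electronic energy above the minimum at the reactant end of the path at ωB97M-V/def2-TZVP//B3LYP-D3(BJ)/def2-SVP in the gas phase.

How far have the bond changes come there? Judged by how far the bond changes have come at the transition state, 46% on average (under 40% early, over 60% late), the transition state is central; the per cent of the stretch says where it lies on the way, which is another measure.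

Do the two bonds you are watching change together, or one after the other? Along the path O3-C2 changes before C8-C6. Now put a place on each of them: O3-C2 is half changed at 34% of the stretch of the path in which the bonds change, and C8-C6 is half changed at 60% of that stretch.

Which of them has come further at the transition state? O3-C2 is further along than C8-C6 at the transition state. You can also note this about the path as a whole: along the path the bonds change in one stage.

Look again at C8-C6 and O3-C2. Once 100% of the stretch of the path in which the bonds change lies behind, the electronic energy at B3LYP-D3(BJ)/def2-SVP in the gas phase has come to 2.8 kcal/mol above the minimum at the reactant end of the path; C8-C6 measures 1.70 Å (bond order 0.88), O3-C2 measures 2.53 Å (0.02).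

At 100% of that stretch the path is not yet at its end: the energy there lies 17.0 kcal/mol above the minimum at the product end of the path. The step as a whole has a reaction energy of -14.2 kcal/mol in electronic energy between the minima at the two ends of the path at B3LYP-D3(BJ)/def2-SVP in the gas phase.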